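`Fc1cc2[c:7]([C:5](=[O:3])[O-:9])[n:6][o:4][c:1]2cc1-c1cccnc1`

Two bonds have to break in this step, C5-C7 and N6-O4, and none is drawn as forming: `Fc1cc2[c:7]([C:5](=[O:3])[O-:9])[n:6][o:4][c:1]2cc1-c1cccnc1>>[O:3]=[C:5]=[O:9].Fc1cc([C:7]#[N:6])[c:1]([O-:4])cc1-c1cccnc1`. On the left stands one anion, `[O:3]=[C:5]([O-:9])[c:7]1[n:6][o:4][c:1]2cc(-c3cccnc3)c(F)cc12`, with a five-membered ring fused to a benzene ring; a fluorine and a pyridine ring sit on the benzene ring. In the ring, C7 carries the carboxylate carbon C5, whose oxygens are O3 and O9, and N6 is joined to O4, which is joined to C1. On the right stand carbon dioxide, `O=C=O`, and the opened ring, `[N:6]#[C:7]c1cc(F)c(-c2cccnc2)c[c:1]1[O-:4]`, where C7 and N6 make up the cyano group and O4 carries the negative charge. As drawn, from left to right, this step is a Kemp decarboxylation, in which a 1,2-benzisoxazole-3-carboxylate loses carbon dioxide as the N-O bond breaks, drawn as one step.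

As a synthetic chemist I want one number for the climb over the saddle point. How high is it? Does the answer move when the kind of energy changes? And where does the count start?

Ground rules first: the level is ωB97M-V/def2-TZVP//B3LYP-D3(BJ)/ma-def2-SVP (with p functions on hydrogen) in a conductor-like polarizable continuum model of acetonitrile, the energies are given in electronic energy and a barrier is counted from the reactant at its lowest located minimum, unless something else is named; the geometries were optimised in that medium too. The calculation gives a barrier that comes to 29.0 kcal/mol in electronic energy above the reactant at its lowest located minimum at ωB97M-V/def2-TZVP//B3LYP-D3(BJ)/ma-def2-SVP (with p functions on hydrogen) in a conductor-like polarizable continuum model of acetonitrile.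

Zero-point energy is the vibrational energy that a molecule keeps even in its lowest state. With that term in the count, the step shows a barrier that comes to 26.2 kcal/mol in electronic energy with zero-point energy above the reactant at its lowest located minimum at ωB97M-V/def2-TZVP//B3LYP-D3(BJ)/ma-def2-SVP (with p functions on hydrogen) in a conductor-like polarizable continuum model of acetonitrile. Enthalpy is the next term to bring in, and with it the step carries a barrier that comes to 26.7 kcal/mol in enthalpy above the reactant at its lowest located minimum at ωB97M-V/def2-TZVP//B3LYP-D3(BJ)/ma-def2-SVP (with p functions on hydrogen) in a conductor-like polarizable continuum model of acetonitrile. Free energy comes next, with a barrier that comes to 25.7 kcal/mol in free energy (harmonic, 1 atm) above the reactant at its lowest located minimum at ωB97M-V/def2-TZVP//B3LYP-D3(BJ)/ma-def2-SVP (with p functions on hydrogen) in a conductor-like polarizable continuum model of acetonitrile. Then I change the treatment of the low modes and read a barrier that comes to 25.8 kcal/mol in free energy (low modes after Grimme, 1 atm) above the reactant at its lowest located minimum at ωB97M-V/def2-TZVP//B3LYP-D3(BJ)/ma-def2-SVP (with p functions on hydrogen) in a conductor-like polarizable continuum model of acetonitrile. The standard state is the remaining switch. For the harmonic treatment it leaves me with a barrier that comes to 25.7 kcal/mol in free energy (harmonic, 1 M) above the reactant at its lowest located minimum at ωB97M-V/def2-TZVP//B3LYP-D3(BJ)/ma-def2-SVP (with p functions on hydrogen) in a conductor-like polarizable continuum model of acetonitrile. For the low modes after Grimme I read a barrier that comes to 25.8 kcal/mol in free energy (low modes after Grimme, 1 M) above the reactant at its lowest located minimum at ωB97M-V/def2-TZVP//B3LYP-D3(BJ)/ma-def2-SVP (with p functions on hydrogen) in a conductor-like polarizable continuum model of acetonitrile.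

Now the start of the count. Only one molecule stands on the left, and every number so far is counted from it. The minimum at the reactant end of the path is a starting point of its own, and from there the step shows a barrier that comes to 29.0 kcal/mol in electronic energy above the minimum at the reactant end of the path at ωB97M-V/def2-TZVP//B3LYP-D3(BJ)/ma-def2-SVP (with p functions on hydrogen) in a conductor-like polarizable continuum model of acetonitrile.

Where does the step end up? The step shows a reaction energy of -24.0 kcal/mol in electronic energy between the minima at the two ends of the path at ωB97M-V/def2-TZVP//B3LYP-D3(BJ)/ma-def2-SVP (with p functions on hydrogen) in a conductor-like polarizable continuum model of acetonitrile. The same step shows a reaction energy of -23.0 kcal/mol in electronic energy between the minima at the two ends of the path at B3LYP-D3(BJ)/ma-def2-SVP (with p functions on hydrogen) in a conductor-like polarizable continuum model of acetonitrile.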